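I start with the drawing: `Cc1cc(C)[c:3]([O-:6])c2c1CC(C)(C)[C@@H]2NC(=O)CN1CCN(c2cccc(Cl)c2)CC1.C=C[CH2:4][Br:2]>>C=C[CH2:4][O:6][c:3]1c(C)cc(C)c2c1[C@@H](NC(=O)CN1CCN(c3cccc(Cl)c3)CC1)C(C)(C)C2.[Br-:2]`

O6 carries the formal negative charge and is bonded to the ring carbon C3. One neighbour of C3 bears a methyl group. The other neighbour is a ring-fusion carbon of the five-membered ring, and that carbon is bonded to the ring carbon holding the amide nitrogen. I call this anion the substrate. Its partner is the allyl bromide, where C4 is a methylene carbon between a vinyl group and Br2.

What must change? O6-C4 forms. C4-Br2 breaks. I commit to tracking those two bonds.

What happens here is a substitution of halide by an aryloxide.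

What do I have for the breaking bond on the left of the drawing? I note a C4-Br2 length of 1.98 Å at the reactant end of the path.

Now the saddle point. How long are the two bonds there? The computation finds an O6-C4 separation of 2.11 Å and C4-Br2 at 2.44 Å in the transition structure. What angle do O6, C4 and Br2 make? The computed structure has O6-C4-Br2 at 164° at the transition state.

And the new bond on the right of the drawing? I find O6-C4 of length 1.44 Å at the path's end.

Back to the saddle point, with a question of degree: how far has each bond changed there? I need a convention for that: GFN2-xTB gave charges and Wiberg bond orders. For the two reacting bonds I write down an O6-C4 bond order of 0.27 at the saddle point and a C4-Br2 bond order of 0.47. What about the bond joining O6 to the ring? I add a C3-O6 bond order of 1.30.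

Which partner gives electrons? I check the charge transfer. The substrate has given up charge at the saddle point, and the allyl bromide has taken up charge at the saddle point.

One question remains: how high does the barrier lie? I fix the basis for that number.

A neural network potential named OrbMol v2 gave the energies and coordinates.

For the energy, the measure is gas-phase electronic energy, from the partners' complex, save where noted.

This step has a barrier that comes to 13.2 kcal/mol. A single starting conformer lies behind the barrier. The potential mimics ωB97M-V/def2-TZVPD.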